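We put the molecule on the board: `c1(c(C2CCN([C@@H]3CC[CH2:3][N:5]([C:6]([CH2:2]CC)=[O:4])[CH2:1]C3)CC2)nccc1)OC`. We begin at the methoxy group on the pyridine ring and step to the neighbouring ring carbon, which also sits beside the pyridine nitrogen. That carbon carries a piperidine, attached through the ring carbon opposite the piperidine nitrogen. The piperidine nitrogen in turn bonds to a ring carbon of an azepane. From that azepane carbon, a single methylene leads to C1 and a pair of methylenes leads to C3, and both C1 and C3 bond to the ring nitrogen N5. Both energies and geometries were produced by OrbMol v2, which is a neural network potential. N5 carries a butanoyl group, whose carbonyl carbon C6 holds O4 and C2, and C2 leads out to an ethyl tail. Our eye stops at C6-N5, the link between this acyl group and the azepane. The motion is a turn around the carbon-nitrogen bond in a tertiary amide. Start and end are drawn alike, and the drawing leaves us several questions. Which ring arm sits beside O4, and does that change? Where do the arms point when the turn is halfway done? Does N5 keep its three bonds in one plane throughout? Does C6-N5 stretch, and do the other bonds at C6 respond? What does the turn cost?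

We take the arms first. The side of O4 is held by C3 in the form it leaves and by C1 in the form it reaches. The torsion O4-C6-N5-C3 runs from about 0° through 67° at the saddle point to about 175°. The torsion O4-C6-N5-C1 runs from about 175° through -63° in the transition state to about 0°. At the saddle point both groups on N5 lean toward O4, one on each face of the carbonyl plane. We turn next to the nitrogen. The sum of the three bond angles at N5 is 360° in the form it leaves, about 335° at the saddle and 360° in the form it reaches. Now we read the bonds at C6. At the saddle point C6-N5 stands at 1.44 Å; it is 1.36 Å in the form it leaves and 1.36 Å in the form it reaches. At the saddle point C6-O4 is 1.21 Å; it is 1.23 Å in the form it leaves and 1.22 Å in the form it reaches. At the transition state C6-C2 reads 1.51 Å; it is 1.52 Å in the form it leaves and 1.52 Å in the form it reaches. We come to the energies. The scale is gas-phase electronic energy, from the starting form. The turn asks for a climb of 20.6 kcal/mol to the saddle point. A single initial conformer underlies the barrier. The end lies 2.0 kcal/mol above the start. OrbMol v2 imitates ωB97M-V in def2-TZVPD. We also write down 18.6 kcal/mol for the reverse step. Just one of the two ways over the top was followed.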